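Start with the drawing, `N#Cc1cccc([C:7](=[CH2:2])/[CH:4]=[CH:1]\[CH3:9])c1`. C7 carries the aryl ring, which has a cyano group at the position meta to it. C7 is also doubly bonded to the methylene end C2 and singly bonded to C4. C4 is doubly bonded to C1, and C1 carries the methyl carbon C9 with its hydrogen H9. The double bond between C4 and C1 is drawn cis, with C9 and C7 on the same side of it.

In the product `N#Cc1cccc(/[C:7]([CH3:2])=[CH:4]/[CH:1]=[CH2:9])c1` the hydrogen sits at the other end of the chain. H9-C9 breaks and H9-C2 forms. C9-C1 rises to a double bond and C4-C7 rises to a double bond. C1-C4 drops to a single bond and C7-C2 drops to a single bond. C2 ends as a methyl group on C7, and C9 ends as a terminal methylene.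

How high is the saddle point for this hydrogen shift, and how does the answer depend on the level that is asked? One convention comes ahead of any energy: what follows is electronic energy at B3LYP-D3(BJ)/def2-SVP in the gas phase wherever nothing else is named, with each barrier counted from the reactant at its lowest located minimum. The saddle point and the minima on both sides were optimised at that level, and every other level is a single point on those structures.

For the geometry's own level the calculation finds a barrier in electronic energy above the reactant at its lowest located minimum at B3LYP-D3(BJ)/def2-SVP in the gas phase that comes to 32.7 kcal/mol, and the step comes with a reaction energy of -3.1 kcal/mol in electronic energy between the separate, relaxed molecules of the two sides at B3LYP-D3(BJ)/def2-SVP in the gas phase. What is the share of the dispersion term? Here, at B3LYP-D3(BJ)/def2-SVP, in electronic energy, the D3(BJ) dispersion term moves the barrier, counted from the reactant at its lowest located minimum, by 0.7 kcal/mol, which counts as about the same. With that term left out the result is a barrier in electronic energy above the reactant at its lowest located minimum at B3LYP/def2-SVP//B3LYP-D3(BJ)/def2-SVP in the gas phase that comes to 32.0 kcal/mol.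

Next comes the same functional name with the other basis set, which yields a barrier in electronic energy above the reactant at its lowest located minimum at B3LYP/6-31G(d)//B3LYP-D3(BJ)/def2-SVP in the gas phase that comes to 33.3 kcal/mol. As for the shift, set against B3LYP-D3(BJ)/def2-SVP, B3LYP/6-31G(d)//B3LYP-D3(BJ)/def2-SVP moves the barrier, counted from the reactant at its lowest located minimum, by 0.6 kcal/mol, which counts as about the same, both in electronic energy in the gas phase.

What does the next level on that basis set say? It returns a barrier in electronic energy above the reactant at its lowest located minimum at M06-2X/6-31G(d)//B3LYP-D3(BJ)/def2-SVP in the gas phase that comes to 36.0 kcal/mol. In the comparison, set against B3LYP-D3(BJ)/def2-SVP, M06-2X/6-31G(d)//B3LYP-D3(BJ)/def2-SVP raises the barrier, counted from the reactant at its lowest located minimum, by 3.3 kcal/mol, both in electronic energy in the gas phase.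

Two levels remain. For one of them, set against B3LYP-D3(BJ)/def2-SVP, PBE0-D3(BJ)/def2-SVP//B3LYP-D3(BJ)/def2-SVP lowers the barrier, counted from the reactant at its lowest located minimum, by 1.8 kcal/mol, both in electronic energy in the gas phase. For the other, set against B3LYP-D3(BJ)/def2-SVP, ωB97M-V/def2-TZVP//B3LYP-D3(BJ)/def2-SVP raises the barrier, counted from the reactant at its lowest located minimum, by 4.1 kcal/mol, both in electronic energy in the gas phase.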